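`O=[c:2]1[o:3][c:9](-c2ccc(-c3cccc(Cl)c3)o2)[n:8][s:6]1`

Two bonds have to break, C9-O3 and S6-C2, and we draw them here in the labelled step: `O=[c:2]1[o:3][c:9](-c2ccc(-c3cccc(Cl)c3)o2)[n:8][s:6]1>>O=[C:2]=[O:3].Clc1cccc(-c2ccc([C:9]#[N+:8][S-:6])o2)c1`. The step drawn here, read from left to right, is a loss of carbon dioxide from a 1,3,4-oxathiazol-2-one to a nitrile sulfide.

Let us walk round the ring on the left. It has five members: C2, O3, C9, N8 and S6. C2 carries the exocyclic oxygen, and C9 carries the five-membered oxygen ring that bears the chlorophenyl group. Cut C9-O3 and S6-C2 and the ring opens into two fragments. One fragment holds C2, O3 and the exocyclic oxygen, and C2-O3 rises to a double bond in that carbon dioxide. The other keeps C9, N8 and S6 in a chain, with C9-N8 drawn triple, a formal plus charge on N8 and a formal minus charge on S6.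

Three things are open on the board. How high is the saddle point between these two ends? From where do we count that height? And how much of the number belongs to the choice of level and medium?

Before we write an energy, we fix the terms: what follows is electronic energy at ωB97M-V/def2-TZVP on geometries from B3LYP-D3(BJ)/def2-SVP in the gas phase wherever nothing else is named, with each barrier counted from the reactant at its lowest located minimum. For the step as drawn, the calculation gives a barrier in electronic energy above the reactant at its lowest located minimum at ωB97M-V/def2-TZVP//B3LYP-D3(BJ)/def2-SVP in the gas phase that comes to 43.4 kcal/mol.

Now the starting point. The left side holds one molecule, so the count has no two partners to hold apart. The path has a reactant end as well, and that end is a starting point of its own. From there we write a barrier in electronic energy above the minimum at the reactant end of the path at ωB97M-V/def2-TZVP//B3LYP-D3(BJ)/def2-SVP in the gas phase that comes to 43.4 kcal/mol.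

Next we hold the geometries and change the level. The barrier in electronic energy above the reactant at its lowest located minimum in the gas phase, always with the saddle point and the minima on both sides as optimised at B3LYP-D3(BJ)/def2-SVP, comes to 35.2 kcal/mol at B3LYP-D3(BJ)/def2-SVP, 35.8 kcal/mol at B3LYP-D3(BJ)/6-31G(d), 42.6 kcal/mol at PBE0-D3(BJ)/def2-TZVP and 43.4 kcal/mol at ωB97M-V/def2-TZVP. What does a swap of basis set do with the functional held? Set against B3LYP-D3(BJ)/def2-SVP, B3LYP-D3(BJ)/6-31G(d)//B3LYP-D3(BJ)/def2-SVP moves the barrier, counted from the reactant at its lowest located minimum, by 0.6 kcal/mol, which counts as about the same, both in electronic energy in the gas phase. And a change of functional and basis set at once? Set against B3LYP-D3(BJ)/def2-SVP, PBE0-D3(BJ)/def2-TZVP//B3LYP-D3(BJ)/def2-SVP raises the barrier, counted from the reactant at its lowest located minimum, by 7.4 kcal/mol, both in electronic energy in the gas phase.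

Last comes the medium, with the geometry's level kept. Going from the gas phase to a conductor-like polarizable continuum model of acetonitrile at B3LYP-D3(BJ)/def2-SVP, in electronic energy, moves the barrier, counted from the reactant at its lowest located minimum, by 0.3 kcal/mol, which counts as about the same. The second model of that medium is next: going from the gas phase to the SMD (solvation model based on density) continuum model of acetonitrile at B3LYP-D3(BJ)/def2-SVP, in electronic energy, moves the barrier, counted from the reactant at its lowest located minimum, by 0.6 kcal/mol, which counts as about the same. Then we swap the medium: going from the gas phase to a conductor-like polarizable continuum model of toluene at B3LYP-D3(BJ)/def2-SVP, in electronic energy, moves the barrier, counted from the reactant at its lowest located minimum, by 0.1 kcal/mol, which counts as about the same. Its second model completes the row: going from the gas phase to the SMD (solvation model based on density) continuum model of toluene at B3LYP-D3(BJ)/def2-SVP, in electronic energy, moves the barrier, counted from the reactant at its lowest located minimum, by 0.6 kcal/mol, which counts as about the same.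

Where does the step lead? We note a reaction energy in electronic energy between the minima at the two ends of the path at B3LYP-D3(BJ)/def2-SVP in the gas phase that comes to 7.7 kcal/mol. We close on a reaction energy in electronic energy between the minima at the two ends of the path at ωB97M-V/def2-TZVP//B3LYP-D3(BJ)/def2-SVP in the gas phase that comes to 17.9 kcal/mol.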